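Which bonds have to be made and broken in `Cl[C:1]#[N+:9][O-:7].COC[C:4](C(F)F)=[O:5]>>COC[C@@:4]1(C(F)F)[O:7][N:9]=[C:1](Cl)[O:5]1`?

As drawn, from left to right, this step is a 1,3-dipolar cycloaddition of a nitrile oxide to a carbonyl group.

Two bonds form, C1-O5 and O7-C4. The carbonyl bond O5-C4 drops to a single bond. C1-N9 is drawn as a triple bond on the left and as a double bond on the right.

What does each molecule bring to these atoms? `[O-:7][N+:9]#[C:1]Cl` is a nitrile oxide, a chain of C1, N9 and O7 with chlorine on C1, a positive formal charge on N9 and a negative formal charge on O7. `COC[C:4](=[O:5])C(F)F` is a ketone: C4 is its carbonyl carbon and O5 its carbonyl oxygen, and C4 bears a difluoromethyl group and a methoxymethyl group.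

Where do these atoms stand in the drawn product? In `COC[C@@:4]1(C(F)F)[O:7][N:9]=[C:1](Cl)[O:5]1` the ring runs from C4 through O7, N9, C1 and O5 and back to C4. N9 and O7 carry no formal charge there. C4 is a stereocentre as drawn, bonded to O5 and O7 as well as to its two carbon groups.

Every structure stays as optimised in the gas phase; a solvent model changes the energy alone; all barriers rest on electronic energies from B3LYP-D3(BJ)/def2-SVP; each barrier stands above the separated molecules. In the gas phase this step's barrier is 4.1 kcal/mol; in a conductor-like polarizable continuum model of acetonitrile it is 7.3 kcal/mol, and the shift is +3.2 kcal/mol. Across the 72 steps counted in this class, the shifts centre on a median of +2.8 kcal/mol, with eight of ten inside +2.3 kcal/mol to +3.5 kcal/mol; this step is one of the counted; it lies within that span. When a further step of the class is taken up, the class's rule gives that step's barrier in the conductor-like model of acetonitrile as the one in the gas phase plus 2.8 kcal/mol, in most cases within 0.7 kcal/mol (so far does the span reach from its median); the margin speaks of the shift alone and leaves open whether the continuum model is right. For the step at hand, 4.1 kcal/mol plus 2.8 kcal/mol gives 6.9 kcal/mol, beside 7.3 kcal/mol computed in the conductor-like model of acetonitrile; the gap, 0.4 kcal/mol, lies inside the margin; with nothing added the gap would be 3.2 kcal/mol.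

How often such an estimate holds was counted on some computed cases of the class; for further cases it may hold less often.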